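Start with what the forecaster had on the desk. It could see the structures, the bonds that change, the level of theory and the medium; it could see no number of the calculation. You get the same view of the structures now: `C[C:8](C)([S@@+:1](c1ccc(Cl)cc1)[CH2-:6])[CH3:9]>>Clc1ccc([S:1][CH3:6])cc1.C[C:8](C)=[CH2:9]`.

As drawn, from left to right, this step is an alpha',beta elimination of a free sulfonium ylide over five centres, the ylide carbon taking the beta hydrogen, giving an alkene and a sulfide.

What can you read off the drawing? Sulfur S1 carries a formal positive charge and three carbon substituents: the ylide carbon C6 with its formal negative charge, the chlorinated aryl ring, and the tertiary carbon C8. C8 bears three methyl groups, and C9 is one of them. One bond forms and two break: H9-C6 forms, while H9-C9 and C8-S1 break. On the right stand a neutral sulfide, with C6 now a methyl group on sulfur, and an alkene, in which C9-C8 rises to a double bond.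

How would somebody reason from here? The forecaster reasoned that the ylide carbon was a strong base. It argued that sulfur would be a very good leaving group once the carbanion was quenched. It thought that C8 should stabilise the developing double bond through its other two methyl groups. From these features the forecaster concluded that the step should be reasonably easy, and it guessed a figure for the barrier.

And the transition state? The forecaster reasoned that the proton transfer should run somewhat ahead of the carbon-sulfur cleavage because the leaving group would depart only as the charge was neutralised. H9 would sit roughly midway between C9 and C6, slightly closer to C9, and the forecaster guessed a length for each of the two bonds. The forecaster concluded that an advanced proton transfer would balance a still largely intact C8-S1 bond, and it judged that the transition state should be central.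

Now to the calculation. How high is the climb? Unless something else is named, an energy here is an electronic energy at ωB97M-V/def2-TZVP on geometries from B3LYP-D3(BJ)/def2-SVP in the gas phase and a barrier is counted from the reactant at its lowest located minimum. The calculation gives a 19.1 kcal/mol barrier above the reactant at its lowest located minimum, in electronic energy at ωB97M-V/def2-TZVP//B3LYP-D3(BJ)/def2-SVP in the gas phase. The blind forecast of 18.0 kcal/mol for the barrier in electronic energy above the reactant at its lowest located minimum at ωB97M-V/def2-TZVP//B3LYP-D3(BJ)/def2-SVP in the gas phase was 1.1 kcal/mol too low, which counts as a hit. For the whole step you then have a reaction energy of -30.0 kcal/mol between the separate, relaxed molecules of the two sides, in electronic energy at ωB97M-V/def2-TZVP//B3LYP-D3(BJ)/def2-SVP in the gas phase.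

Turn to the geometry. The optimised transition state has a single imaginary frequency of 320i cm-1. What length does the breaking bond to H9 reach? The path opens with H9-C9 measuring 1.10 Å at the reactant end of the path, and the transition state shows H9-C9 measuring 1.19 Å at the transition state. The forecast of 1.35 Å for H9-C9 was 0.16 Å too long.

What about the other side of that hydrogen? The finished bond has H9-C6 measuring 1.10 Å at the product end of the path, and the optimised structure has H9-C6 measuring 1.82 Å at the transition state. The forecast of 1.45 Å for H9-C6 was 0.37 Å too short.

And the bond to sulfur? You start from C8-S1 measuring 1.93 Å at the reactant end of the path and arrive at C8-S1 measuring 2.38 Å at the transition state. One angle describes the arrangement of these atoms: the structure has an angle H9-C9-C8-S1 of -13° at the transition state.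

Which motion carries the imaginary mode? H9-C6 makes up 78% of the stretching of the three forming and breaking bonds in the imaginary mode. C8-S1 makes up 13% of the stretching of the three forming and breaking bonds in the imaginary mode, and H9-C9 makes up 9% of the stretching of the three forming and breaking bonds in the imaginary mode.

What do the electrons do? The charges are IAO charges and the bond orders are of Wiberg's kind, in the IAO basis, at B3LYP-D3(BJ)/def2-SVP. On sulfur you find S1 with a charge of 0.70 e at the reactant end of the path, then S1 with a charge of 0.47 e at the transition state. On the ylide carbon you find C6 with a charge of -0.81 e at the reactant end of the path, then C6 with a charge of -0.67 e at the transition state.

Now the bonds themselves. The structure has H9-C6 with a bond order of 0.21 and H9-C9 with a bond order of 0.74. Beside these stand C8-S1 with a bond order of 0.38 and C9-C8 with a bond order of 1.18. Along the path the bonds change in one stage, and along the path H9-C9 and H9-C6 change together.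

How far has each bond come? H9-C6 has covered 22% of the way to its product bond order at the transition state, and H9-C9 has covered 22% of the way to its product bond order. C8-S1 has covered 50% of the way to its product bond order. The guess that the proton transfer would run ahead, with C8-S1 still largely intact, does not hold: the carbon-sulfur cleavage has come further than the proton transfer. On average the three forming and breaking bonds stand at 31% of their change in bond order. The blind forecast that the transition state would be central does not hold: the transition state is early.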